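In `C[N:2]([CH:8]=[O:1])[Si:6](C)(C)C>>C/[N:2]=[CH:8]/[O:1][Si:6](C)(C)C`, Si6-O1 forms. In the same step, Si6-N2 breaks. As drawn, from left to right, this step is a 1,3-shift of a silyl group from nitrogen to oxygen. The reactant, `C[N:2]([CH:8]=[O:1])[Si:6](C)(C)C`, is a formamide with two substituents on its nitrogen. N2 carries three single bonds: one to a methyl group, one to Si6 and one to the formyl carbon C8. Si6 bears three methyl groups in addition to N2, so silicon has four single bonds, and its bond to nitrogen is the one link between the trimethylsilyl group and the rest of the molecule. C8 bears one hydrogen, a single bond to N2 and a double bond to O1. O1 is terminal: C8 is its sole neighbour, and it carries no substituent in the reactant. Neither N2 nor O1 bears a hydrogen, and the molecule carries no formal charge. Two further bonds change in the same step: N2-C8 rises to a double bond and C8-O1 drops to a single bond. The methyl group on N2, the hydrogen on C8 and the three methyl groups on Si6 keep their drawn positions in both structures. The product, `C/[N:2]=[CH:8]/[O:1][Si:6](C)(C)C`, is a trimethylsilyl ester of an imidic acid, with Si6-O1 as its new bond and N2-C8 as its new double bond: N2 now bears the methyl group and C8 alone, and O1 bears C8 and Si6. Both barriers count from the reactant at its lowest located minimum, at B3LYP-D3(BJ)/def2-SVP in the gas phase, with geometries and harmonic frequencies of that level; in this class one molecule passes through the saddle point. Added here is the change in zero-point energy, the energy that a molecule's vibrations keep even at absolute zero. This reaction's barrier: 21.4 kcal/mol in electronic energy, 20.8 kcal/mol with zero-point energy; the correction is -0.6 kcal/mol. Over 104 counted reactions of the class: a median of -0.5 kcal/mol, -0.8 kcal/mol to -0.3 kcal/mol for four in five. Among these reactions a correction of -0.5 kcal/mol brought the electronic barrier to the one with zero-point energy, within a margin of 0.3 kcal/mol, in at least four cases in five. 21.4 kcal/mol less 0.5 kcal/mol leaves 20.9 kcal/mol; computed: 20.8 kcal/mol; the gap, 0.1 kcal/mol, lies inside the margin.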